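`N#C[C@H:5]1[CH:8]=[CH:1][CH:4]=[CH:9]1`

Question: for the shift of H5 in `N#CC1C=CC=C1` to give `N#CC1=CC=CC1`, what would one forecast from the structures alone for the barrier and the transition state, and what does the calculation give?

The forecaster thought at once of a hydrogen walking from one ring carbon to its neighbour. The drawn structures carry that reading. The reaction is `N#C[C@H:5]1[CH:8]=[CH:1][CH:4]=[CH:9]1>>N#C[C:5]1=[CH:8][CH:1]=[CH:4][CH2:9]1`. In the five-membered ring C5 is the saturated carbon, and it bears both H5 and the cyano group. C9 is its direct neighbour in the ring. H5-C5 breaks and H5-C9 forms. C5-C8 rises to a double bond and C8-C1 drops to a single bond. C1-C4 rises to a double bond and C4-C9 drops to a single bond. In the product the cyano group stands on a carbon of the diene, and C9 is the saturated ring atom.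

On the barrier, the forecaster reasoned that the cyano group would weaken and polarise the bond from C5 to H5, so that the hydrogen should be easier to release. The forecaster held that the cyano group would be conjugated with the new diene in the product, so the shift should release energy. It reasoned that such a step should have a barrier somewhat below that of the same migration in the ring without a substituent.

On the geometry, the forecaster pictured the hydrogen of the unsubstituted ring roughly midway between its two carbons. Since it expected energy to be released, it reasoned that the transition state should move toward the reactant side. The breaking bond to C5 was expected to be stretched by the smaller amount, and the forming bond to C9 was expected to be the longer of the two. The guess for the position was an early transition state.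

Now the calculation, geometry to begin with. According to it, the path runs in one stage. The hydrogen starts with an H5-C5 distance of 1.11 Å at the reactant end of the path. At the saddle point the calculation gives H5-C9 at 1.34 Å and H5-C5 at 1.29 Å at the transition state, and the mode that carries H5 across has a single imaginary frequency of 1217i cm-1. The migration ends with an H5-C9 distance of 1.11 Å at the product end of the path.

How far have the bonds changed at that point? A convention is needed for this: charges are IAO charges and bond orders are Wiberg bond orders in the IAO basis, at B3LYP-D3(BJ)/def2-SVP. The calculation gives an H5-C5 bond order of 0.46 at the transition state and an H5-C9 bond order of 0.40. Counted over both, on average the two forming and breaking bonds stand at 46% of their change in bond order. Around the ring the calculation finds a C5-C8 bond order of 1.27, a C8-C1 bond order of 1.51 and a C1-C4 bond order of 1.40. The next ring bond shows a C4-C9 bond order of 1.42. The migrating hydrogen carries 0.19 e on H5 at the reactant end of the path and 0.27 e on H5 at the transition state.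

The energies need their convention as well: the level is B3LYP-D3(BJ)/def2-TZVP//B3LYP-D3(BJ)/def2-SVP in the gas phase and the energies are given in electronic energy, unless something else is named; a barrier is counted from the minimum at the reactant end of the path. The calculation gives a barrier of 24.2 kcal/mol in electronic energy above the minimum at the reactant end of the path at B3LYP-D3(BJ)/def2-TZVP//B3LYP-D3(BJ)/def2-SVP in the gas phase. For the whole step it gives a reaction energy of -8.4 kcal/mol in electronic energy between the minima at the two ends of the path at B3LYP-D3(BJ)/def2-TZVP//B3LYP-D3(BJ)/def2-SVP in the gas phase.

The verdicts go guess by guess. On the height of the climb, the blind forecast of 23.0 kcal/mol for the barrier in electronic energy above the minimum at the reactant end of the path at B3LYP-D3(BJ)/def2-TZVP//B3LYP-D3(BJ)/def2-SVP in the gas phase came out 1.2 kcal/mol too low, which counts as a hit. On the forming bond, the blind forecast of 1.48 Å for H5-C9 at the transition state came out 0.14 Å too long, which counts as a hit. On the breaking bond, the forecast of 1.37 Å for H5-C5 came out 0.08 Å too long, which counts as a hit. On where the saddle point lies along the path, the blind forecast that the transition state would be early does not hold: the transition state is central.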